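`C1CC1[C:6]#[N+:7][O-:3].COC[CH:2]=[CH2:5]`

Two bonds have to be made in this step, C6-C2 and O3-C5, and none of the drawn bonds is broken outright. The partners are `C1CC1[C:6]#[N+:7][O-:3]`, in which C6 carries a cyclopropyl group and is joined through N7 to the formally negative O3, and `COC[CH:2]=[CH2:5]`, whose C2 bears the methoxymethyl group while C5 is the unsubstituted methylene end. As the new bonds close, C6-N7 drops to a double bond and C2-C5 drops to a single bond. The result is `COC[C@H:2]1[C:6](C2CC2)=[N:7][O:3][CH2:5]1`, a ring of five atoms as drawn, with the substituted carbon C2 attached to C6 and the methylene carbon C5 attached to O3. At the saddle point the reacting atoms form a ring of five atoms.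

The geometries of the saddle point and of the minima on both sides were optimised at B3LYP-D3(BJ)/def2-SVP in the gas phase; every other level enters as a single point on those geometries. What remains open is how high the barrier stands, and how far that number depends on the level named with it. What does each change of level do to the barrier? One convention applies to the energies: unless something else is named, an energy here is an electronic energy at B3LYP-D3(BJ)/def2-SVP in the gas phase, and a barrier is counted from the separated molecules.

The shifts are taken before the barriers themselves, one level after another. For the other level with the same basis set, in electronic energy in the gas phase, the change from B3LYP-D3(BJ)/def2-SVP to PBE0-D3(BJ)/def2-SVP//B3LYP-D3(BJ)/def2-SVP moves the barrier, counted from the separated molecules, by 0.5 kcal/mol, which counts as about the same. For the remaining level, in electronic energy in the gas phase, the change from B3LYP-D3(BJ)/def2-SVP to ωB97X-D/def2-TZVP//B3LYP-D3(BJ)/def2-SVP raises the barrier, counted from the separated molecules, by 7.1 kcal/mol.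

How high, then, is the barrier at each level? Only these three levels and this one saddle point are covered, and no verdict among them is offered. Taken in the same order of levels, on the geometries optimised at B3LYP-D3(BJ)/def2-SVP, the saddle point's and those of the minima on both sides, the barrier in electronic energy above the separated molecules in the gas phase comes to 8.8 kcal/mol at B3LYP-D3(BJ)/def2-SVP, 9.4 kcal/mol at PBE0-D3(BJ)/def2-SVP and 15.9 kcal/mol at ωB97X-D/def2-TZVP.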